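Take the structures as you find them drawn, and look at which groups sit on the reacting atoms: `CC(=O)O[CH2:2][C:5]1([N+:9](=[O:1])[O-:6])CCCCC1>>CC(=O)O[CH:2]=[C:5]1CCCCC1.[N:9](=[O:1])[OH:6]`. The step drawn here, read from left to right, is a five-centre loss of nitrous acid from a nitroalkane.

What stands on the left? You have one molecule, `CC(=O)O[CH2:2][C:5]1([N+:9](=[O:1])[O-:6])CCCCC1`, built on a six-membered carbon ring. The nitro group sits on C5, a ring carbon that carries no hydrogen. In that group N9 bears the formal positive charge and O6 the formal negative charge. Right next to C5 you find C2, a methylene carbon outside the ring, with the acetate oxygen attached. Of the two hydrogens on C2, the one that moves is called H2.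

And on the right? You now have two molecules: the enol acetate `CC(=O)OC=C1CCCCC1` and nitrous acid `O=NO`. Neither of them carries a formal charge.

Which bonds are gone? There are two: C2-H2 breaks, and C5-N9 breaks, which parts the nitrogen from the ring. Which bond is new? There is one: H2-O6 forms, on the oxygen that bore the negative charge. What happens between the two carbons? C2-C5 rises to a double bond, with C5 as its ring end and C2 as its end outside the ring.

In this class one molecule becomes two; a reaction energy here is the product side's energy less the reactant side's, taken between the separate, relaxed molecules of the two sides; the level is B3LYP-D3(BJ)/def2-SVP in the gas phase, for geometries and harmonic frequencies too. In electronic energy the reaction energy is 25.7 kcal/mol, with zero-point energy 21.5 kcal/mol: this step's correction comes to -4.2 kcal/mol. The correction is a change in zero-point energy, the energy that every vibration keeps even at absolute zero: two molecules made from one have fewer vibrations together than the one had. Taking every class together, over 8,144 computed steps in which one molecule becomes two, none larger than 24 non-hydrogen atoms, around a median of -3.8 kcal/mol, four in five of the corrections lie from -5.0 kcal/mol to -2.4 kcal/mol; without a class to go by, the estimate is the electronic reaction energy less 3.8 kcal/mol, give or take 1.4 kcal/mol. Within the class, over 66 counted steps, the correction has its median at -4.3 kcal/mol; -4.7 kcal/mol to -3.8 kcal/mol holds four of five; this step lies inside that range. On a further step of the class the estimate of the reaction energy with zero-point energy is its electronic reaction energy less 4.3 kcal/mol, give or take 0.5 kcal/mol, that range's farthest reach from its median; a margin here is on the correction alone, not on the reaction energy's own accuracy. On this step, by the count of molecules alone, 25.7 kcal/mol less 3.8 kcal/mol gives 21.9 kcal/mol, 0.4 kcal/mol from the computed 21.5 kcal/mol: inside the count's margin of 1.4 kcal/mol. The class's rule on this step: 25.7 kcal/mol less 4.3 kcal/mol gives 21.4 kcal/mol, 0.1 kcal/mol from the computed 21.5 kcal/mol, inside the class's margin of 0.5 kcal/mol; of the two the class's rule lands nearer.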